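`c1ccc(-c2ccc([C:2]3=[CH:3][C:6](=[O:8])[C:1](=[O:4])[O:10]3)cc2)nc1`

Which bonds have to be made and which broken, among O10-C1, C1-C6 and their neighbours? Take the reaction as drawn: `c1ccc(-c2ccc([C:2]3=[CH:3][C:6](=[O:8])[C:1](=[O:4])[O:10]3)cc2)nc1>>c1ccc(-c2ccc([C:2]([CH:3]=[C:6]=[O:8])=[O:10])cc2)nc1.[C-:1]#[O+:4]`. As drawn, from left to right, this step is a loss of carbon monoxide from a furan-2,3-dione to an alpha-oxoketene.

What does the reactant look like? It holds a five-membered ring. Go round it: O10, C1, C6, C3, C2 and back to O10. C1 and C6 are neighbouring carbonyl carbons: C1 carries O4 and is also bonded to the ring oxygen O10, and C6 carries O8. C3 bears the one hydrogen of the ring, and a double bond joins it to C2. C2 bears the aryl group: a para-substituted benzene ring whose other end carries a pyridine ring, attached through the carbon next to the pyridine nitrogen.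

Which bonds go? Two break: O10-C1 and C1-C6. These are the two links that tie C1 to the ring, and C1 departs with O4 as carbon monoxide, `[C-:1]#[O+:4]`. C1-O4, a double bond in the reactant, is a triple bond in that molecule, with a formal negative charge on C1 and a formal positive charge on O4.

Does any bond form between atoms that start apart? None does: the remaining changes lie between atoms already joined. O10-C2 rises to a double bond. C3-C2 drops to a single bond. C6-C3 rises to a double bond. The other product, `[O:8]=[C:6]=[CH:3][C:2](=[O:10])c1ccc(-c2ccccn2)cc1`, is open where the five-membered ring stood: C2 is a ketone carbon bearing the aryl group and O10, C3 bears its hydrogen, and C6 is the ketene carbon, double-bonded to both C3 and O8.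

Counted from the reactant at its lowest located minimum; in this class one molecule passes through the saddle point; all at B3LYP-D3(BJ)/def2-SVP, geometries and harmonic frequencies too, as an ideal gas at 298.15 K and 1 atm. A Gibbs free energy of activation adds to the electronic barrier the changes in zero-point energy, thermal enthalpy and, times minus the temperature, entropy. The barrier goes from 28.8 kcal/mol in electronic energy to 24.5 kcal/mol in free energy: by -4.3 kcal/mol. One molecule keeps its translation and nearly all its rotation: the entropy term alone comes to -2.3 kcal/mol. 313 reactions of the class are counted: their median correction is -4.0 kcal/mol, and four of five run from -4.5 kcal/mol to -3.2 kcal/mol; here it lies inside that range. What to try on a further reaction of the class: take off 4.0 kcal/mol, allow a margin of 0.8 kcal/mol; at least four cases in five stayed inside that. Here: 24.8 kcal/mol with the median correction, 24.5 kcal/mol by the calculation: 0.3 kcal/mol apart, inside the margin.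

How often such an estimate holds was counted on some computed cases of the class; for further cases it may hold less often.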